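`[CH:4]#[N+:7][O-:3].CC(C)C(=O)[CH:2]=[CH2:5]`

Five atoms carry every change in this step, and at the saddle point they form a ring: C2, C5, O3, N7 and C4. What has to be known before any number is asked for? The structures come before anything else. One reactant is `[CH:4]#[N+:7][O-:3]`, where C4 is tied to N7 by a triple bond as drawn and N7 holds O3. The other is `CC(C)C(=O)[CH:2]=[CH2:5]`, an alkene whose C2 bears the ketone group and whose C5 is a methylene end. The product is `CC(C)C(=O)[C@@H:2]1[CH:4]=[N:7][O:3][CH2:5]1`. Reading one side against the other, two bonds form: C4-C2 forms and O3-C5 forms. C4-N7 drops to a double bond, and C2-C5 drops to a single bond. At the saddle point, the ketone's carbonyl group is s-trans to the reacting C2-C5 double bond.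

Where do the structures come from? The saddle point and the minima on both sides were optimised at B3LYP-D3(BJ)/def2-SVP in the gas phase; every other level is a single point on these structures.

How high is the barrier, and how is it counted? A convention is needed here: energies are given in electronic energy at B3LYP-D3(BJ)/def2-SVP in the gas phase, unless something else is named, and a barrier is counted from the separated molecules. The geometry's own level yields a barrier of 8.3 kcal/mol in electronic energy above the separated molecules at B3LYP-D3(BJ)/def2-SVP in the gas phase.

What does each of the other levels say of this same saddle point? One after another, keeping the structures of the saddle point and of the minima on both sides as B3LYP-D3(BJ)/def2-SVP gave them, the barrier in electronic energy above the separated molecules in the gas phase is 8.3 kcal/mol at B3LYP-D3(BJ)/def2-SVP, 10.9 kcal/mol at M06-2X/6-31G(d), 11.9 kcal/mol at ωB97M-V/def2-TZVP, 12.1 kcal/mol at ωB97X-D/6-311+G(d,p), 12.0 kcal/mol at ωB97X-D/def2-SVP and 13.4 kcal/mol at ωB97X-D/def2-TZVP.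

And where does the step end in energy? The calculation finds a reaction energy in electronic energy between the separate, relaxed molecules of the two sides at B3LYP-D3(BJ)/def2-SVP in the gas phase that comes to -40.1 kcal/mol. Another level reports a reaction energy in electronic energy between the separate, relaxed molecules of the two sides at M06-2X/6-31G(d)//B3LYP-D3(BJ)/def2-SVP in the gas phase that comes to -50.5 kcal/mol. A third has a reaction energy in electronic energy between the separate, relaxed molecules of the two sides at ωB97M-V/def2-TZVP//B3LYP-D3(BJ)/def2-SVP in the gas phase that comes to -46.0 kcal/mol.

How does each barrier stand against that of the geometry's own level? To begin, set against B3LYP-D3(BJ)/def2-SVP, M06-2X/6-31G(d)//B3LYP-D3(BJ)/def2-SVP raises the barrier, counted from the separated molecules, by 2.6 kcal/mol, both in electronic energy in the gas phase. Next, set against B3LYP-D3(BJ)/def2-SVP, ωB97M-V/def2-TZVP//B3LYP-D3(BJ)/def2-SVP raises the barrier, counted from the separated molecules, by 3.6 kcal/mol, both in electronic energy in the gas phase. Then, set against B3LYP-D3(BJ)/def2-SVP, ωB97X-D/6-311+G(d,p)//B3LYP-D3(BJ)/def2-SVP raises the barrier, counted from the separated molecules, by 3.8 kcal/mol, both in electronic energy in the gas phase. With another basis set, set against B3LYP-D3(BJ)/def2-SVP, ωB97X-D/def2-SVP//B3LYP-D3(BJ)/def2-SVP raises the barrier, counted from the separated molecules, by 3.7 kcal/mol, both in electronic energy in the gas phase. Finally, set against B3LYP-D3(BJ)/def2-SVP, ωB97X-D/def2-TZVP//B3LYP-D3(BJ)/def2-SVP raises the barrier, counted from the separated molecules, by 5.1 kcal/mol, both in electronic energy in the gas phase.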